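Structures first, as drawn: `C[Si](C)(C)[C:8]([N-:6][N+:10]#[C:3]C)=[C:9](C)[CH3:5]>>C[Si](C)(C)/[C:8](=[N:6]/[N:10]=[CH:3]/C)[C:9](C)=[CH2:5]`. On the left, C3 is the nitrile carbon. It carries a methyl group and a triple bond to N10, which has a formal plus charge. N10 is joined to N6, which has a formal minus charge, and N6 is joined to C8. C8 carries the trimethylsilyl group and a double bond to C9. C9 carries two methyl groups, and one of them is C5, the carbon that bears H5. So the hydrogen has to travel from one end of this chain to the other: H5-C5 breaks and H5-C3 forms. On the right, C5 is a methylene end. C5-C9 rises to a double bond, C8-N6 rises to a double bond and C9-C8 drops to a single bond. N10-C3 is drawn triple on the left and double on the right.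

As drawn, from left to right, this step is a [1,6] shift of hydrogen from a methyl group, cis to the dipole on the far carbon of the vinyl group, to the nitrile carbon of an N-vinyl nitrile imine, giving an azine. This shift is one of two rival steps of this nitrile imine, and this calculation does not show it to beat the other, ring closure to a 4H-pyrazole.

One convention for these notes: the level is B3LYP-D3(BJ)/def2-SVP in the gas phase, the energies are given in electronic energy and a barrier is counted from the reactant at its lowest located minimum, unless something else is named. The saddle point and the minima on both sides were optimised at B3LYP-D3(BJ)/def2-SVP, and every other level here is a single point on those structures. How high is the saddle point between these two molecules? How far does that number differ from level to level, and what happens to the reaction energy across the same levels?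

Shifts before barriers, taking the single points by name, one functional after another and one basis set after another. With B3LYP-D3(BJ)/def2-SVP as the reference, B3LYP/6-31G(d)//B3LYP-D3(BJ)/def2-SVP moves the barrier, counted from the reactant at its lowest located minimum, by no more than 0.3 kcal/mol, in electronic energy in the gas phase: the two values count as about the same. Next in that order, with B3LYP-D3(BJ)/def2-SVP as the reference, B3LYP-D3(BJ)/def2-TZVP//B3LYP-D3(BJ)/def2-SVP moves the barrier, counted from the reactant at its lowest located minimum, by no more than 0.6 kcal/mol, in electronic energy in the gas phase: the two values count as about the same. Now a new functional: with B3LYP-D3(BJ)/def2-SVP as the reference, M06-2X/def2-TZVP//B3LYP-D3(BJ)/def2-SVP gives a barrier, counted from the reactant at its lowest located minimum, that is 2.8 kcal/mol higher, in electronic energy in the gas phase. The last functional comes with two basis sets, and for the first of them, with B3LYP-D3(BJ)/def2-SVP as the reference, PBE0-D3(BJ)/def2-SVP//B3LYP-D3(BJ)/def2-SVP gives a barrier, counted from the reactant at its lowest located minimum, that is 1.2 kcal/mol lower, in electronic energy in the gas phase. For the second, with B3LYP-D3(BJ)/def2-SVP as the reference, PBE0-D3(BJ)/def2-TZVP//B3LYP-D3(BJ)/def2-SVP moves the barrier, counted from the reactant at its lowest located minimum, by no more than 0.9 kcal/mol, in electronic energy in the gas phase: the two values count as about the same.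

Now the barriers themselves, in that same order behind the geometry's own level. One set of structures, the saddle point and the minima on both sides as optimised at B3LYP-D3(BJ)/def2-SVP, gives a barrier in electronic energy above the reactant at its lowest located minimum in the gas phase of 21.2 kcal/mol at B3LYP-D3(BJ)/def2-SVP, 20.9 kcal/mol at B3LYP/6-31G(d), 21.8 kcal/mol at B3LYP-D3(BJ)/def2-TZVP, 24.0 kcal/mol at M06-2X/def2-TZVP, 20.0 kcal/mol at PBE0-D3(BJ)/def2-SVP and 20.3 kcal/mol at PBE0-D3(BJ)/def2-TZVP.

Then the other end of the path, where the new carbon-hydrogen bond is complete and the methylene end stands. On the optimised structures, the calculation gives a reaction energy of -22.2 kcal/mol between the reactant and the product, each at its lowest located minimum, in electronic energy at B3LYP-D3(BJ)/def2-SVP in the gas phase. The first single point brings a reaction energy of -25.0 kcal/mol between the reactant and the product, each at its lowest located minimum, in electronic energy at B3LYP/6-31G(d)//B3LYP-D3(BJ)/def2-SVP in the gas phase. Next comes a reaction energy of -24.1 kcal/mol between the reactant and the product, each at its lowest located minimum, in electronic energy at B3LYP-D3(BJ)/def2-TZVP//B3LYP-D3(BJ)/def2-SVP in the gas phase. The new functional brings a reaction energy of -26.2 kcal/mol between the reactant and the product, each at its lowest located minimum, in electronic energy at M06-2X/def2-TZVP//B3LYP-D3(BJ)/def2-SVP in the gas phase. The last pair opens with a reaction energy of -21.4 kcal/mol between the reactant and the product, each at its lowest located minimum, in electronic energy at PBE0-D3(BJ)/def2-SVP//B3LYP-D3(BJ)/def2-SVP in the gas phase. It closes with a reaction energy of -23.1 kcal/mol between the reactant and the product, each at its lowest located minimum, in electronic energy at PBE0-D3(BJ)/def2-TZVP//B3LYP-D3(BJ)/def2-SVP in the gas phase.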